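Let us begin at the reactant end of the path, before any bond has started to change, and put the whole step in front of you with its reacting atoms labelled: `COC(=O)[C:2](/[CH:4]=[CH:3]/OC)=[N+:6]=[N-:8]>>COC(=O)[C:2]1=[CH:4][C@@H:3](OC)[N:8]=[N:6]1`. The step drawn here, read from left to right, is a 1,5-electrocyclisation of a vinyldiazo compound to a 3H-pyrazole.

What do you have on the left? An open chain. Take it atom by atom. C2 is the diazo carbon: it carries the ester group, it is bonded to C4, and it is doubly bonded to N6, which is doubly bonded in turn to the terminal nitrogen, N8. The formal charges stand on those two nitrogens, plus on N6 and minus on N8. C4 and C3 are joined by a carbon-carbon double bond, and each of them bears one hydrogen. C3 also carries the methoxy group. So the two groups stand at different places: the ester group on C2, next to C4 and N6, and the methoxy group on C3, at the other end of the carbon chain.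

What do you have on the right? A five-membered ring with no formal charges. Walk round it. C2 still carries the ester group and is now doubly bonded to C4. C4 keeps its hydrogen. C3 has four single bonds: to C4, to N8, to its hydrogen and to the oxygen of the methoxy group, and it is the one stereocentre of the product as drawn. N8 is doubly bonded to N6, and N6 is bonded back to C2.

Which bonds change? One bond is new: C3-N8 forms. Nothing is drawn as breaking. C2-N6 and C3-C4 drop to single bonds, and C2-C4 rises to a double bond, so the carbon-carbon double bond of the chain moves one place along. N6-N8 is drawn as a double bond on both sides.

Where does the new bond reach? Count along the chain from N8: N6, C2, C4, C3. That makes five atoms, and C3-N8 joins the two ends of that chain.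

At B3LYP-D3(BJ)/def2-SVP in the gas phase: electronic energies, counted from the minimum at the reactant end of the path; a bond's progress is the share made of its change in Wiberg bond order between the path's two ends. This step's barrier is 29.3 kcal/mol and its reaction energy +8.7 kcal/mol. The saddle point in numbers: C3-N8 2.15 Å (bond order 0.42). At the saddle point the forming bond has come 41% of its way; its class, 58 steps computed alike, has a median of 41%, with eight of ten from 38% to 43%: this step lies inside that span. Cut in two at their median reaction energy, -2.4 kcal/mol, these steps part so: the half with the lower reaction energies has its saddle points at a median of 40%, the other half at 42%: in this class the bonds have come less far at the saddle points of the steps with the lower reaction energies; this step is of the half with the higher reaction energies. The 87 classes computed alike, cut in three by their median reaction energies: in the most downhill third (-107.9 kcal/mol to -31.5 kcal/mol) the classes' saddle points lie at a median of 27%, in the middle third at 39%, in the third at the uphill end (-9.5 kcal/mol to +39.7 kcal/mol) at 51%; this step's class, at -2.4 kcal/mol, is of the last third; for related steps textbooks know this direction, the more downhill the earlier the saddle point, as the Hammond postulate. With the geometries unchanged, a better level, ωB97M-V/def2-TZVP, gives this step a reaction energy of -0.9 kcal/mol. At ωB97M-V/def2-TZVP the median reaction energy for this step's class would be about -9 kcal/mol in place of -2.4 kcal/mol.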